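`[N-:8]=[N+:4]=[O:3].COC(=O)[C:5](CO)=[CH2:6]`

O3-C6 and N8-C5 are the two bonds to be made in `[N-:8]=[N+:4]=[O:3].COC(=O)[C:5](CO)=[CH2:6]>>COC(=O)[C@@:5]1(CO)[N:8]=[N:4][O:3][CH2:6]1`. The step drawn here, read from left to right, is a 1,3-dipolar cycloaddition of nitrous oxide to an alkene.

Nitrous oxide is a chain of three atoms, N8, N4 and O3, with N4 in the middle. As drawn, N4 carries a positive formal charge, N8 at one end carries a negative formal charge, and O3 at the other end is neutral, with a double bond to N4. The alkene is a carbon-carbon double bond between C5 and C6. C6 is a methylene end, bearing two hydrogens. C5 is the substituted end: it carries a methyl ester group and a hydroxymethyl group, and it has no hydrogen of its own.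

The oxygen end of the chain joins the methylene end of the alkene, and O3-C6 is a new bond. The nitrogen end joins the substituted carbon, and N8-C5 is a new bond. No atom leaves and no fragment is lost. O3-N4 drops to a single bond, and C6-C5 drops to a single bond. N8 and N4 are joined by a double bond in both drawings. The ester and the hydroxymethyl group stay on C5, and no bond inside them changes.

The product is a ring of five atoms, C5, N8, N4, O3 and C6, with both formal charges gone. C5 now bears four different groups and is drawn as a stereocentre with one configuration. C6 now bears O3 and its two hydrogens.

Geometries from B3LYP-D3(BJ)/def2-SVP; on them electronic energies in the gas phase, barriers from the separated molecules. 30.6 kcal/mol at M06-2X/def2-TZVP, 27.8 kcal/mol at ωB97M-V/def2-TZVP: this step's barrier moves by -2.8 kcal/mol between the two. The 75 steps of its class computed alike show -3.1 kcal/mol in the median for that change, eight of ten between -3.5 kcal/mol and -2.7 kcal/mol: this step lies inside that span. Add the class's median to a barrier at M06-2X/def2-TZVP: in eight of ten or more of these steps the sum lay within 0.4 kcal/mol of the barrier at ωB97M-V/def2-TZVP; on a next step of the class allow for as much. For this step too the sum came within the allowance: 27.5 kcal/mol, 0.3 kcal/mol from its barrier at ωB97M-V/def2-TZVP.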